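`CO[C:7](C)=[C:1]=O.Fc1cc(F)cc([CH:8]=[O:6])c1`

C7, C1, C8 and O6 are the labelled atoms whose bonds have to be made and altered in the step as drawn: `CO[C:7](C)=[C:1]=O.Fc1cc(F)cc([CH:8]=[O:6])c1>>CO[C@:7]1(C)[C:1](=O)[O:6][C@H:8]1c1cc(F)cc(F)c1`.

As drawn, from left to right, this step is a [2+2] cycloaddition of a ketene with a carbonyl compound to a beta-lactone.

Two molecules stand on the left. In the ketene, C1 is the central carbon, double-bonded to C7 on one side and to a terminal oxygen on the other. C7 bears a methoxy group and a methyl group. The second molecule is an aromatic aldehyde. Its carbonyl carbon C8 is double-bonded to O6 and bears one hydrogen and a benzene ring. That ring carries two fluorine atoms, both meta to the ring carbon attached to C8. O6 carries no further group.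

One molecule stands on the right: a lactone with a four-membered ring that contains one oxygen atom. The ring atoms are C7, C1, O6 and C8, in that sequence. New on the product side are C7-C8, a carbon-carbon bond, and C1-O6, a carbon-oxygen bond. Gone from the reactant side is one bond in each of two double bonds: C7-C1 drops to a single bond, and C8-O6 drops to a single bond. C1 is the carbonyl carbon of the lactone, and its carbonyl oxygen is the terminal oxygen of the ketene. C7 and C8 are stereocentres in the product, each drawn with a defined configuration.

The energies are electronic, in the gas phase; one set of geometries, optimised at B3LYP-D3(BJ)/def2-SVP, serves both levels; reaction energies are differences between the separate, relaxed molecules of the two sides. From B3LYP-D3(BJ)/def2-SVP to B3LYP-D3(BJ)/def2-TZVP this step's reaction energy goes from -39.8 kcal/mol to -33.8 kcal/mol; that is a shift of +6.0 kcal/mol. Over 383 counted steps of this class, the shift has its median at +6.3 kcal/mol; +5.4 kcal/mol to +7.4 kcal/mol holds eight of ten; among those counted, this step lies inside that span. Given a further step of the class, its reaction energy at B3LYP-D3(BJ)/def2-SVP plus 6.3 kcal/mol stands for the one at B3LYP-D3(BJ)/def2-TZVP, allowing 1.1 kcal/mol (how far the span above reaches from its median); what the margin covers is the shift's spread among the counted steps, not the error of either level. Applied to this step, the rule turns -39.8 kcal/mol into -33.5 kcal/mol (plus 6.3 kcal/mol), where B3LYP-D3(BJ)/def2-TZVP gives -33.8 kcal/mol, 0.3 kcal/mol away, inside the margin. On the same geometries the more reliable ωB97M-V/def2-TZVP gives this step a reaction energy of -42.5 kcal/mol.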